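The starting molecule is `O=[N+]([O-])/[CH:5]=[CH:8]\[CH2:6][O:7][CH:9]=[CH2:3]`. Read along the chain, a vinyl group made of C3 and C9 hangs on the ether oxygen O7, and O7 is bonded to the methylene carbon C6. Then come C8 and C5, joined by a double bond drawn cis, and C5 carries the nitro group. The nitro group therefore sits directly on one of the two carbons that must meet.

Which bonds have to change? The whole step is `O=[N+]([O-])/[CH:5]=[CH:8]\[CH2:6][O:7][CH:9]=[CH2:3]>>O=[N+]([O-])[C@H:5]([CH2:3][CH:9]=[O:7])[CH:8]=[CH2:6]`. C3-C5 forms and O7-C6 breaks. In the drawn structures C9-O7 rises to a double bond, which gives the aldehyde, and C6-C8 rises to a double bond, which gives the new vinyl end. C3-C9 drops to a single bond, and C8-C5 drops to a single bond as well. The product is `C=C[C@@H](CC=O)[N+](=O)[O-]`, with the nitro group now on a stereocentre.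

Where is the fork? The six reacting atoms close a ring of six at the transition state, and that ring can take a chair shape or a boat shape. Both shapes change the same bonds and end in the same product, so the two paths differ in name and shape alone.

What would one expect from the structures? The forecaster reasoned that a boat should suffer from eclipsing and from the close approach of its two ends. It thought that the cis nitro group would be pseudo-axial in the chair and would point outward more readily in the boat. The forecaster argued that the nitro group would also make the transition state less sensitive to its shape. The forecaster judged that the chair would keep the lower barrier, but it expected a reduced margin.

To settle this an energy scale is needed: energies are given in electronic energy at ωB97M-V/def2-TZVP//B3LYP-D3(BJ)/def2-SVP in the gas phase, unless something else is named, and a barrier is counted from the reactant at its lowest located minimum. On the order of the two paths, the blind forecast that the chair path would have the lower barrier holds: the barrier in electronic energy above the reactant at its lowest located minimum at ωB97M-V/def2-TZVP//B3LYP-D3(BJ)/def2-SVP in the gas phase on the boat path, 42.0 kcal/mol, is higher than that on the chair path, 35.0 kcal/mol.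

How wide is the separation? In the calculation the barrier in electronic energy above the reactant at its lowest located minimum at ωB97M-V/def2-TZVP//B3LYP-D3(BJ)/def2-SVP in the gas phase of the boat path lies 7.0 kcal/mol above that of the chair path. Set against that figure, the blind forecast of 3.0 kcal/mol for the gap by which the chair path would lie below the other, both barriers taken in electronic energy above the reactant at its lowest located minimum at ωB97M-V/def2-TZVP//B3LYP-D3(BJ)/def2-SVP in the gas phase, came out 4.0 kcal/mol too small. As the outcome of the comparison, the chair path is favoured over the boat path, of the paths computed.

Do the two ends of the paths differ in energy? They share one product, and the reaction energy in electronic energy between the separate, relaxed molecules of the two sides at ωB97M-V/def2-TZVP//B3LYP-D3(BJ)/def2-SVP in the gas phase on the chair path, -18.2 kcal/mol, and that on the boat path, -18.2 kcal/mol, are about the same.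

What do the two saddle points look like? The optimised chair structure has lengths of 2.29 Å for C3-C5 and 1.89 Å for O7-C6 at the chair transition state. The optimised boat structure has lengths of 2.39 Å for C3-C5 and 1.95 Å for O7-C6 at the boat transition state. Side by side for the new carbon-carbon bond, C3-C5 at the boat transition state, 2.39 Å, is longer than that bond at the chair transition state, 2.29 Å.

How far have the bonds come? For this measure, bond orders are Wiberg bond orders in the IAO basis, at B3LYP-D3(BJ)/def2-SVP. In the chair, O7-C6 has covered 52% of the way to its product bond order at the chair transition state, and C3-C5 has covered 32% of the way to its product bond order. In the boat, O7-C6 has covered 58% of the way to its product bond order at the boat transition state, and C3-C5 has covered 29% of the way to its product bond order. For the carbon-oxygen bond across the two shapes, the share of its change in bond order that O7-C6 has made at the boat transition state, 58%, is larger than that at the chair transition state, 52%. For the carbon-carbon bond, the share of its change in bond order that C3-C5 has made at the chair transition state, 32%, and that at the boat transition state, 29%, are about the same. On the position along the path, the transition state is central in both paths.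

And the length of the breaking bond at the transition state, set beside the barrier?

In this pair the lower barrier in electronic energy above the reactant at its lowest located minimum at ωB97M-V/def2-TZVP//B3LYP-D3(BJ)/def2-SVP in the gas phase goes with the shorter O7-C6 distance at the transition state.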